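Which bonds have to be made and broken in `c1ccc([N-:6][N+:1]#[CH:9])cc1.C1C[C:4](=[O:2])C1>>c1ccc([N:6]2[N:1]=[CH:9][O:2][C:4]23CCC3)cc1`?

As drawn, from left to right, this step is a 1,3-dipolar cycloaddition of a nitrile imine to a carbonyl group.

C9-O2 and N6-C4 are the two new bonds. C9-N1, a triple bond in the reactant, is a double bond in the product, and O2-C4 drops to a single bond.

What are the two molecules? The first is a chain of C9, N1 and N6. C9 carries one hydrogen, N1 carries the positive formal charge, and N6 carries the negative formal charge and a phenyl group. The second is cyclobutanone: C4 is the carbonyl carbon of a four-membered ring, O2 is its oxygen, and the two ring neighbours of C4 are methylene groups.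

What does the product look like? It has a five-membered ring, running C9, N1, N6, C4, O2. C4 is shared by this ring and the four-membered ring, as a spiro centre bonded to O2 and N6. The product bears no formal charges.

A barrier is counted from the separated molecules; every barrier here is an electronic energy at B3LYP-D3(BJ)/def2-SVP; nothing was optimised in a solvent model: the gas-phase geometries are kept, and the energy in such a model is computed on them as they are. For this step the calculation gives a barrier of 5.8 kcal/mol in the gas phase and of 7.5 kcal/mol in a conductor-like polarizable continuum model of toluene: a change of +1.7 kcal/mol. Taking the 54 counted steps of the class together, the barrier shifts by a median of +1.6 kcal/mol, in eight of ten steps by +1.0 kcal/mol to +2.1 kcal/mol; this step belongs to those counted and lies within that span. Should a further step of the class come up, to get the barrier in the conductor-like model of toluene, add 1.6 kcal/mol to the one in the gas phase; the margin that goes with the estimate is 0.6 kcal/mol (so far does the span reach from its median); the margin takes up the spread of the shift: how near a continuum model comes to a real solvent is another matter. Worked through for this step, 5.8 kcal/mol plus 1.6 kcal/mol equals 7.4 kcal/mol, and the calculation in the conductor-like model of toluene has 7.5 kcal/mol; the gap, 0.1 kcal/mol, lies inside the margin; without the 1.6 kcal/mol of the rule the gap is 1.7 kcal/mol.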